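`O=[C:7]=[CH:3]F.CC[CH:4]=[O:8]`

Note to self, the bonds to settle are C3-C4, C7-O8, C3-C7 and C4-O8, and all four stand in `O=[C:7]=[CH:3]F.CC[CH:4]=[O:8]>>CC[C@@H:4]1[C@H:3](F)[C:7](=O)[O:8]1`. As drawn, from left to right, this step is a [2+2] cycloaddition of a ketene with a carbonyl compound to a beta-lactone. On the left, `O=[C:7]=[CH:3]F` is fluoroketene: C3 is the carbon bearing the fluorine, and C7 is the central carbon of the two cumulated double bonds. Its partner `CC[CH:4]=[O:8]` is propanal, with C4 as the aldehyde carbon, bearing the ethyl group, and O8 as the aldehyde oxygen. On the right stands one molecule, `CC[C@H:4]1[O:8][C:7](=O)[C@H:3]1F`, with a four-membered ring. Two bonds form. C3-C4 is the new carbon-carbon bond, joining the ketene end to the aldehyde carbon. C7-O8 is the new carbon-oxygen bond, joining the central ketene carbon to the aldehyde oxygen. C3-C7 drops to a single bond. C4-O8 drops to a single bond as well. C3 and C4 are both stereocentres in the product, each drawn with a definite configuration. Throughout this class two molecules become one; everything here is at B3LYP-D3(BJ)/def2-SVP in the gas phase, the geometries and harmonic frequencies too; both reaction energies are taken between the separate, relaxed molecules of the two sides, the reactant side's energy being taken off the product side's. The electronic reaction energy of this step, -44.2 kcal/mol, becomes -39.0 kcal/mol with zero-point energy: the correction amounts to +5.2 kcal/mol. Zero-point energy is what vibrations hold even at absolute zero; where two molecules join, part of their translation and rotation turns into new vibrations, which add to the product side's zero-point energy. Taking every class together, over 22,029 computed steps in which two molecules become one, none larger than 28 non-hydrogen atoms, the correction has a median of +4.5 kcal/mol, and four in five lie between +3.4 kcal/mol and +5.6 kcal/mol; a step of an unknown class can go by this: add 4.5 kcal/mol to its electronic reaction energy, give or take 1.1 kcal/mol. That margin comes from the classes counted, most of them cycloadditions, and holds less often outside them. In this class by itself 383 steps are counted: a median correction of +4.8 kcal/mol, with four in five from +4.2 kcal/mol to +5.2 kcal/mol; this step lies at the upper end of that range. With the class known, add 4.8 kcal/mol to a further step's electronic reaction energy to get the one with zero-point energy, with a margin of 0.6 kcal/mol, that range's farthest reach from its median; the margins told here describe the correction's spread, not the reaction energy's accuracy. Here the rule by the count of molecules yields -39.7 kcal/mol and the calculation -39.0 kcal/mol: a gap of 0.7 kcal/mol, inside that rule's margin of 1.1 kcal/mol. Worked with the class's median, -44.2 kcal/mol plus 4.8 kcal/mol comes to -39.4 kcal/mol, 0.4 kcal/mol from the computed -39.0 kcal/mol, inside the class's margin of 0.6 kcal/mol; the nearer estimate is the class's.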